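We stand at the reactant end of the path, with the reaction on the board: `N#Cc1cccc([N:6]=[N+:9]=[N-:4])c1.C/[CH:1]=[CH:2]/CC#N>>C[C@@H:1]1[N:6](c2cccc(C#N)c2)[N:9]=[N:4][C@H:2]1CC#N`. The step drawn here, read from left to right, is a 1,3-dipolar cycloaddition of an azide to an alkene. For all that we say on the bonds, by bond order is meant the Wiberg bond order in the IAO basis, by charge the IAO charge.

Let us read the left side slowly. The azide hangs on a benzene ring through N6, and the same ring carries a cyano group meta to it. Along the azide chain, N6 is joined to the central nitrogen N9, and N9 to the terminal nitrogen N4. The alkene partner has its double bond between C1 and C2, with its two substituents trans as drawn. C1 bears a methyl group, C2 bears a cyanomethyl group, and each of the two carbons keeps one hydrogen.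

Now the right side. Two bonds form, N6-C1 and N4-C2. The product holds a five-membered ring made of C1, N6, N9, N4 and C2. In that ring N6 carries the benzene ring and has three neighbours, and N4 is bound to C2. C1-C2 drops to a single bond, and N6-N9 drops to a single bond. N9 and N4 are drawn with a double bond between them.

The drawing gives us no energies, so we walk along the path with these structures in view. For the numbers ahead, unless the sentence names something else, read every energy as electronic energy at B3LYP-D3(BJ)/def2-SVP in the gas phase and every barrier as measured from the complex of the two partners.

How far apart do N6 and C1 stand on the climb, and N4 and C2? Once 23% of the stretch of the path in which the bonds change lies behind, the electronic energy at B3LYP-D3(BJ)/def2-SVP in the gas phase has come to 17.9 kcal/mol above the complex of the two partners; N6-C1 measures 2.34 Å (bond order 0.14), N4-C2 measures 2.34 Å (0.16).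

Where does the transition state lie? The transition state comes at 42% of the stretch of the path in which the bonds change. Judged by how far the bond changes have come at the transition state, 35% on average (under 40% early, over 60% late), the transition state is early; the per cent of the stretch says where it lies on the way, which is another measure.

How high is the transition state? At the saddle point the path shows a barrier of 20.9 kcal/mol above the complex of the two partners, in electronic energy at B3LYP-D3(BJ)/def2-SVP in the gas phase. Beside it stands a barrier of 25.1 kcal/mol above the complex of the two partners, in electronic energy at ωB97M-V/def2-TZVP//B3LYP-D3(BJ)/def2-SVP in the gas phase. Along the path the bonds change in one stage.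

On the other side of the barrier, what do N6-C1 and N4-C2 measure? Once 99% of the stretch of the path in which the bonds change lies behind, the electronic energy at B3LYP-D3(BJ)/def2-SVP in the gas phase has come to 10.4 kcal/mol below the complex of the two partners; N6-C1 measures 1.61 Å (bond order 0.88), N4-C2 measures 1.53 Å (0.95). The path goes on beyond the point at 99% of that stretch: the energy there is still 9.4 kcal/mol above the minimum at the product end of the path. The calculation gives a reaction energy of -19.8 kcal/mol between the minima at the two ends of the path, in electronic energy at B3LYP-D3(BJ)/def2-SVP in the gas phase.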